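Exam question: how high is the barrier of the step `C[N:7](C)[CH:2]([NH:4]/C=C\N)[CH3:1]>>C[N+:7](C)=[C-:2][NH:4]/C=C\N.[CH4:1]`, and what does its transition state look like?

The forecaster pictured a single motion at C2, with H2 sliding across onto C1 as C2-C1 stretched. As drawn, C2 carries H2, the methyl carbon C1, the dimethylamino nitrogen N7 and the nitrogen N4, and N4 leads on to a two-carbon chain that ends in an amino group. On the product side, H2 and C1 leave as methane, and C2 keeps only N7 and N4. The new bond is C1-H2, while C2-H2 and C2-C1 are lost.

The forecaster reasoned that the lone pairs on N7 and N4 would stabilise the emerging electron-poor carbon. It judged the step to be endothermic all the same, because a carbon-carbon bond and a carbon-hydrogen bond would be traded for one carbon-hydrogen bond and a divalent carbon. The forecaster argued that the reverse insertion into methane should also be difficult, since methane would be an unactivated partner. The forecaster inferred its forward barrier by stacking that reverse climb on the reaction energy. For the geometry, an endothermic step of this kind was expected to have a transition state resembling the products. The forecaster expected C2-C1 to be largely broken at the saddle point. H2 should sit between the two carbons, with C2-H2 clearly lengthened. The forecaster concluded that the transition state would be late.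

Now the calculation. The level is ωB97M-V/def2-TZVP//B3LYP-D3(BJ)/def2-SVP in the gas phase and the energies are given in electronic energy, unless something else is named; a barrier is counted from the minimum at the reactant end of the path. The step as a whole comes with a reaction energy in electronic energy between the minima at the two ends of the path at ωB97M-V/def2-TZVP//B3LYP-D3(BJ)/def2-SVP in the gas phase that comes to 24.3 kcal/mol. The climb from the reactant to the saddle point is a 75.0 kcal/mol barrier in electronic energy above the minimum at the reactant end of the path at ωB97M-V/def2-TZVP//B3LYP-D3(BJ)/def2-SVP in the gas phase. The blind forecast of 68.0 kcal/mol for the barrier in electronic energy above the minimum at the reactant end of the path at ωB97M-V/def2-TZVP//B3LYP-D3(BJ)/def2-SVP in the gas phase came out 7.0 kcal/mol too low.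

The geometry comes next, beginning with the carbon-carbon bond. The optimised reactant has C2-C1 at 1.53 Å at the reactant end of the path, and the saddle point has C2-C1 at 2.39 Å at the transition state. The forecast of 2.25 Å for C2-C1 came out 0.14 Å too short, which counts as a hit.

The bond from C2 to the migrating hydrogen is the second distance to follow. The reactant shows C2-H2 at 1.11 Å at the reactant end of the path, and the saddle point shows C2-H2 at 1.13 Å at the transition state. For this distance, the forecast of 1.45 Å for C2-H2 came out 0.32 Å too long.

The new bond to the migrating hydrogen appears with C1-H2 at 1.74 Å, and then with C1-H2 at 1.10 Å at the product end of the path. The saddle point carries a single imaginary frequency of 1062i cm-1. In that motion, C1-H2 makes up 91% of the stretching of the three forming and breaking bonds in the imaginary mode, and C2-H2 makes up 7% of the stretching of the three forming and breaking bonds in the imaginary mode.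

The electronic structure adds to this picture. Charges are IAO charges and bond orders are Wiberg bond orders in the IAO basis, at B3LYP-D3(BJ)/def2-SVP. Across the three reacting bonds, the saddle point carries a bond order of 0.46 for C2-C1 at the transition state, a bond order of 0.77 for C2-H2 and a bond order of 0.16 for C1-H2. The two bonds from C2 to nitrogen stand at a bond order of 1.21 for C2-N7 and a bond order of 1.23 for C2-N4. Along the way to the saddle point, the methyl carbon goes from C1 with a charge of -0.40 e at the reactant end of the path to C1 with a charge of -0.65 e at the transition state. The migrating hydrogen goes from H2 with a charge of 0.11 e at the reactant end of the path to H2 with a charge of 0.19 e at the transition state.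

How far each bond has travelled is the remaining question. C2-C1 has made 55% of its change in bond order, while C2-H2 has made 16% of its change in bond order. C1-H2 has made 17% of its change in bond order, and on average the three forming and breaking bonds stand at 29% of their change in bond order. As to the place of the saddle point along the path, the blind forecast that the transition state would be late does not hold: the saddle point is early.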